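The diene `[CH2:2]=[CH:4]/[CH:8]=[CH:1]\Cl` carries a chlorine atom on its terminal carbon C1, while the other terminus, C2, is an unsubstituted methylene end. In the enone `C[C:5]1=[CH:7]CCC1=O`, C5 bears a methyl group and is joined to the carbonyl carbon of the five-membered ring, and C7 carries one hydrogen and a ring methylene group. In the product `C[C@@:5]12C(=O)CC[C@@H:7]1[CH2:2][CH:4]=[CH:8][C@H:1]2Cl`, C2-C7 forms and C1-C5 forms. C4-C8 rises to a double bond. C2-C4 drops to a single bond, C8-C1 drops to a single bond, and C7-C5 drops to a single bond. The reacting atoms make up a ring of six atoms at the transition state, which is endo.

From the structures alone, the forecaster expected a hard cycloaddition. It reasoned that C5 would end up with four carbon neighbours, so that the approach of C1 should be cramped. The forecaster thought that the methyl group would make the enone a poorer acceptor. The chlorine was expected to do nothing useful for the pairing of the two partners, and its cis placement should push it toward the inside of the reacting diene. For the reaction energy, the forecaster reasoned that the exchange of two pi bonds for two sigma bonds should release much energy. It thought that the new quaternary centre, the cis ring fusion and the neighbouring chlorine would take something away from that release.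

For what comes next, energies are given in electronic energy at ωB97M-V/def2-TZVP//B3LYP-D3(BJ)/def2-SVP in the gas phase, unless something else is named, and a barrier is counted from the separated molecules. The saddle point stands for a barrier in electronic energy above the separated molecules at ωB97M-V/def2-TZVP//B3LYP-D3(BJ)/def2-SVP in the gas phase that comes to 29.2 kcal/mol. On the height of this climb, the blind forecast of 27.5 kcal/mol for the barrier in electronic energy above the separated molecules at ωB97M-V/def2-TZVP//B3LYP-D3(BJ)/def2-SVP in the gas phase came out 1.7 kcal/mol too low, which counts as a hit. The blind forecast of -34.0 kcal/mol for the reaction energy in electronic energy between the separate, relaxed molecules of the two sides at ωB97M-V/def2-TZVP//B3LYP-D3(BJ)/def2-SVP in the gas phase came out 3.6 kcal/mol too high.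

The same saddle point can be quoted with other numbers once the level of theory is varied: on the geometries optimised at B3LYP-D3(BJ)/def2-SVP, the saddle point's and those of the minima on both sides, the barrier in electronic energy above the separated molecules in the gas phase comes to 21.0 kcal/mol at B3LYP-D3(BJ)/def2-SVP, 25.4 kcal/mol at M06-2X/6-311+G(d,p), 24.7 kcal/mol at M06-2X/6-31G(d), 25.6 kcal/mol at ωB97X-D/def2-SVP and 29.2 kcal/mol at ωB97M-V/def2-TZVP. Each of these can be read as a shift against the level of the geometry. With the triple-zeta Minnesota variant, set against B3LYP-D3(BJ)/def2-SVP, M06-2X/6-311+G(d,p)//B3LYP-D3(BJ)/def2-SVP raises the barrier, counted from the separated molecules, by 4.4 kcal/mol, both in electronic energy in the gas phase. Set against B3LYP-D3(BJ)/def2-SVP, M06-2X/6-31G(d)//B3LYP-D3(BJ)/def2-SVP raises the barrier, counted from the separated molecules, by 3.7 kcal/mol, both in electronic energy in the gas phase. Set against B3LYP-D3(BJ)/def2-SVP, ωB97X-D/def2-SVP//B3LYP-D3(BJ)/def2-SVP raises the barrier, counted from the separated molecules, by 4.6 kcal/mol, both in electronic energy in the gas phase.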